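Which bonds have to be made and which given up when the two molecules of `CS/[CH:5]=[CH:6]/[C:3](C)=[CH2:2].N#C[C:7]#[CH:8]>>CS[C@H:5]1[CH:6]=[C:3](C)[CH2:2][C:7](C#N)=[CH:8]1` join, and what does the drawing place at each labelled carbon?

The step drawn here, read from left to right, is a Diels-Alder reaction with an alkyne as the dienophile.

C2-C7 and C5-C8 have to be made, two new single bonds that join the two molecules. C2-C3 drops to a single bond, C6-C5 drops to a single bond, and C3-C6 rises to a double bond. C7-C8 is a triple bond on the left of the arrow and a double bond on the right. The diene on the left is an open chain of four carbons. At one end, C5 carries one hydrogen and a methylthio group, bound through sulfur; C6 carries one hydrogen, C3 a methyl group, and C2 is the methylene end. The alkyne on the left carries a cyano group on C7 and a hydrogen on C8. The single molecule on the right is a six-membered ring of carbon atoms, in the sequence C5, C6, C3, C2, C7, C8. In that ring, C2 is a methylene group, and C5 is a stereocentre, drawn with one configuration.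

By reaction energy is meant the difference between the separate, relaxed molecules of the two sides; one set of geometries, optimised at B3LYP-D3(BJ)/def2-SVP, serves both levels; electronic energies in the gas phase are used throughout.

From B3LYP/def2-SVP to B3LYP-D3(BJ)/def2-SVP this step's reaction energy goes from -60.5 kcal/mol to -69.6 kcal/mol; that is a shift of -9.1 kcal/mol.

Within the class, over 121 counted steps, the shift has a median of -8.6 kcal/mol, eight of ten from -10.8 kcal/mol to -6.9 kcal/mol; this step, one of those counted, lies inside that span.

As to a further step of the class, its reaction energy at B3LYP/def2-SVP less 8.6 kcal/mol stands for the one at B3LYP-D3(BJ)/def2-SVP; 2.2 kcal/mol is the margin (how far that span reaches from its median); the margin is on the shift between the two levels alone, not on how accurate either level is.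

Worked on this step, -60.5 kcal/mol less 8.6 kcal/mol makes -69.1 kcal/mol, where B3LYP-D3(BJ)/def2-SVP gives -69.6 kcal/mol, 0.5 kcal/mol away, inside the margin.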